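I start with what is drawn. `N#Cc1ccc([C:7]#[N+:1][O-:2])cc1` has a chain of three atoms, C7, N1 and O2. Formal charges sit on N1, positive, and O2, negative. C7 carries a benzene ring, and that ring has a cyano group at the para position. `[CH2:3]=[CH:6]c1cccnc1` has one double bond, between C6 and C3. C6 carries the pyridine ring, joined through a ring carbon. C3 is a bare methylene end with two hydrogens. So one end of the double bond has a group and the other has none.

Now the fork. The ends of the chain are C7 and O2. The ends of the double bond are C3 and C6. Two new bonds must form, and a ring of five atoms closes. I see two ways to pair the ends. On the substituted carbon at carbon path, C7-C6 forms and O2-C3 forms. That gives `N#Cc1ccc([C:7]2=[N:1][O:2][CH2:3][C@@H:6]2c2cccnc2)cc1`, with the pyridine ring on the carbon next to C7. On the substituted carbon at oxygen path, C7-C3 forms and O2-C6 forms. That gives `N#Cc1ccc([C:7]2=[N:1][O:2][C@H:6](c3cccnc3)[CH2:3]2)cc1`, with the pyridine ring on the carbon next to O2. On both paths C7-N1 drops to a double bond and C6-C3 drops to a single bond. I fix those two pairings and ask which one the structures point to.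

The forecaster reasoned that O2 was the more nucleophilic end of the chain and that C3 had the largest orbital coefficient of the alkene. The forecaster argued that the dominant interaction should pair C7 with C3 and O2 with C6. It reasoned that C6 should prefer the small oxygen to C7, where the two rings would come close. The forecaster thought that the cyano group would enhance this electronic bias. The forecaster expected that the substituted carbon at oxygen path would have the lower barrier.

What follows is electronic energy at ωB97M-V/def2-TZVP on geometries from B3LYP-D3(BJ)/def2-SVP in the gas phase wherever nothing else is named, with each barrier counted from the separated molecules. The blind forecast that the substituted carbon at oxygen path would have the lower barrier does not hold: the barrier in electronic energy above the separated molecules at ωB97M-V/def2-TZVP//B3LYP-D3(BJ)/def2-SVP in the gas phase on the substituted carbon at oxygen path, 11.8 kcal/mol, and that on the substituted carbon at carbon path, 11.5 kcal/mol, are about the same.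

Next I walk each path to its saddle point. On each, the reacting atoms form a ring of five atoms at the transition state. By bond order is meant the Wiberg bond order in the IAO basis, by charge the IAO charge, at B3LYP-D3(BJ)/def2-SVP. I take the pairing of C7 with C6 and O2 with C3. The calculation finds C7-C6 at 2.22 Å and O2-C3 at 2.16 Å at the transition state of the substituted carbon at carbon path. O2-C3 and C7-C6 are about equally far along at the transition state of the substituted carbon at carbon path. I take the pairing of C7 with C3 and O2 with C6. For this pairing the optimised structure has C7-C3 at 2.21 Å and O2-C6 at 2.47 Å at the transition state of the substituted carbon at oxygen path. The transition state is early in both paths.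

Next the height of the two saddle points. The barrier in electronic energy above the separated molecules at ωB97M-V/def2-TZVP//B3LYP-D3(BJ)/def2-SVP in the gas phase of the substituted carbon at carbon path and that of the substituted carbon at oxygen path lie 0.3 kcal/mol apart, which counts as about the same. The substituted carbon at carbon path and the substituted carbon at oxygen path lie too close to name a winner.

Next the charges. The two paths are about the same in the charge on C7 and the charge on O2, all at the transition state. What differs sits on the two carbons of the old double bond. I read C6 with a charge of -0.16 e at the transition state of the substituted carbon at carbon path and C3 with a charge of -0.22 e. On the other path I read C3 with a charge of -0.30 e at the transition state of the substituted carbon at oxygen path and C6 with a charge of -0.10 e.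

Now the two products. The reaction energy in electronic energy between the separate, relaxed molecules of the two sides at ωB97M-V/def2-TZVP//B3LYP-D3(BJ)/def2-SVP in the gas phase on the substituted carbon at oxygen path, -50.4 kcal/mol, and that on the substituted carbon at carbon path, -49.6 kcal/mol, are about the same.

The same two saddle points have one more pair of barriers. The barrier in electronic energy above the separated molecules at B3LYP-D3(BJ)/def2-SVP in the gas phase on the substituted carbon at oxygen path, 6.7 kcal/mol, is lower than that on the substituted carbon at carbon path, 8.3 kcal/mol.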